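`COC(=O)C[N+:8](=[CH2:7])[O-:5].FC(F)(F)[CH:6]=[CH2:9]`

Which of these four alkenes meets the nitrone over the lowest barrier, and what goes along with that barrier?

Let us start with the drawings and look at what sits on or next to the atoms that react. The nitrone `[CH2:7]=[N+:8]([O-:5])CC(=O)OC` is the same every time. Its methylene end, C7, is double-bonded to N8, and N8 also carries the oxygen O5. A third link on N8 leads to a methylene that bears the ester group, and that arm stays outside the reacting atoms. Each alkene has a bare methylene end, C9, and a carbon, C6, that carries the group we vary. That group is the one thing that changes: `C=CC(F)(F)F` has the trifluoromethyl group, `C=C[Se]C` the methylseleno group, `C=CC=O` the formyl group and `C=COC` the methoxy group.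

Here is the trifluoromethyl case with its labels: `COC(=O)C[N+:8](=[CH2:7])[O-:5].FC(F)(F)[CH:6]=[CH2:9]>>COC(=O)C[N:8]1[CH2:7][CH2:9][C@H:6](C(F)(F)F)[O:5]1`. Two bonds form in every member, C7-C9 and O5-C6. C7-N8 drops to a single bond, and so does C9-C6. The product has a ring of five atoms: N8, C7, C9, C6 and O5. The varied group therefore sits directly on a reacting carbon and ends up on the ring carbon bonded to O5.

Now sort the groups as drawn. The trifluoromethyl and formyl groups join C6 through carbon, and the formyl carbon bears a double-bonded oxygen. The methylseleno and methoxy groups join C6 through selenium and oxygen, and each of those atoms carries a methyl group.

What would one predict from this alone? The forecaster reasoned that the group on C6 would set the barrier by tuning the frontier orbitals of the alkene. The forecaster expected that the formyl group would strongly lower the vacant orbital of the alkene and give the lowest barrier. The forecaster thought that the methoxy group would raise the filled orbital and come second. The forecaster argued that the methylseleno group would act in a similar way with weaker effect and sit third. The forecaster judged that the trifluoromethyl group would do little to either frontier orbital (a mistaken premise, as this strong inductive acceptor lowers both) and would stand highest.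

Here the level is ωB97M-V/def2-TZVP//B3LYP-D3(BJ)/def2-SVP in the gas phase, energies are told in electronic energy and a barrier is measured from the separated molecules, save where something else is named. The members are compared by their exo transition states, and the endo ones are left out.

Now the four barriers. The blind forecast that the barriers would rise in the order the formyl member, the methoxy member, the methylseleno member and the trifluoromethyl member does not hold: in rising order of the barrier in electronic energy above the separated molecules at ωB97M-V/def2-TZVP//B3LYP-D3(BJ)/def2-SVP in the gas phase: the formyl member, 7.2 kcal/mol; the trifluoromethyl member, 8.5 kcal/mol; the methylseleno member, 9.7 kcal/mol, and the methoxy member, 9.9 kcal/mol, about the same. That makes a range of 2.7 kcal/mol between the lowest and the highest value of the barrier in electronic energy above the separated molecules at ωB97M-V/def2-TZVP//B3LYP-D3(BJ)/def2-SVP in the gas phase in the series.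

Turn next to the transition states, beginning with the new carbon-carbon bond. In rising order of the length of C7-C9 at the transition state: the formyl member, 2.05 Å; the methylseleno member, 2.09 Å; the methoxy member, 2.15 Å, and the trifluoromethyl member, 2.16 Å, about the same. On the carbon-oxygen side, in rising order of the length of O5-C6 at the transition state: the trifluoromethyl member, 2.18 Å; the methylseleno member, 2.28 Å, and the methoxy member, 2.29 Å, about the same; the formyl member, 2.34 Å.

Does the O5-C6 distance go along with the barrier here?

Among the four members, in three of the five pairs that differ in both, the lower barrier in electronic energy above the separated molecules at ωB97M-V/def2-TZVP//B3LYP-D3(BJ)/def2-SVP in the gas phase goes with the longer O5-C6 distance at the transition state, in the other two with the shorter: the two do not go one way together.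

Bond orders give a second view of each new bond. The bond orders are of Wiberg's kind, in the IAO basis, at B3LYP-D3(BJ)/def2-SVP. Take the members in turn. C7-C9 has covered 38% of the way to its product bond order at the transition state of the trifluoromethyl member, and O5-C6 has covered 30% of the way to its product bond order. C7-C9 has covered 44% of the way to its product bond order at the transition state of the methylseleno member, and O5-C6 has covered 28% of the way to its product bond order. C7-C9 has covered 45% of the way to its product bond order at the transition state of the formyl member, and O5-C6 has covered 25% of the way to its product bond order. C7-C9 has covered 40% of the way to its product bond order at the transition state of the methoxy member, and O5-C6 has covered 25% of the way to its product bond order. Of these four pairs, the formyl one allows a plain statement: C7-C9 is further along than O5-C6 at the transition state of the formyl member. As for the place of the saddle point on the path, the transition state is early in all four members.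

Now the reaction energies. In rising order of the reaction energy in electronic energy between the separate, relaxed molecules of the two sides at ωB97M-V/def2-TZVP//B3LYP-D3(BJ)/def2-SVP in the gas phase: the methoxy member, -41.6 kcal/mol; the trifluoromethyl member, -39.4 kcal/mol; the methylseleno member, -38.0 kcal/mol; the formyl member, -34.9 kcal/mol.

Does the reaction energy go along with the barrier here?

Among the four members, in four of the five pairs that differ in both, the lower barrier in electronic energy above the separated molecules at ωB97M-V/def2-TZVP//B3LYP-D3(BJ)/def2-SVP in the gas phase goes with the higher reaction energy between the separate, relaxed molecules of the two sides, in the other one with the lower.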